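Which bonds have to change, and at which atoms, in the step `C[CH:9]1[N:7](N)[C:6](=O)[CH2:4]1>>C/[CH:9]=[N:7]\N.O=[C:6]=[CH2:4]`? C9-C4 and N7-C6 have to break, while C4-C6 and C9-N7 each rise to a double bond. The steps of its class are taken from two public data sets and computed anew: those in which the same pattern of bonds between the same elements forms, breaks and changes in order.

The reactant `C[CH:9]1[CH2:4][C:6](=O)[N:7]1N` is a beta-lactam, a four-membered ring whose members, in order around the ring, are C9, N7, C6 and C4. N7-C6 is the amide bond of the ring, and C6 is its carbonyl carbon, bearing a doubly bonded oxygen outside the ring. N7 bears an amino group outside the ring and has no hydrogen of its own. C9 bears a methyl group and one hydrogen, and C4 is a methylene carbon with two hydrogens. The amino group, the methyl group, the carbonyl oxygen and the hydrogens on C4 and C9 all stay on the atoms that bear them in the reactant.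

The two bonds that break lie across the ring from each other, so the ring splits into two fragments: C9 stays with N7, and C6 stays with C4. At the saddle point the reacting atoms form a ring of four atoms, C9, N7, C6 and C4.

One product is `C/[CH:9]=[N:7]\N`, the hydrazone of acetaldehyde, whose new double bond is C9-N7, with the amino group on N7 and the methyl group on C9. The other is ketene, `[CH2:4]=[C:6]=O`, whose new double bond is C4-C6, so that C6 bears two double bonds, one to oxygen and one to the methylene carbon C4.

On geometries from B3LYP-D3(BJ)/def2-SVP throughout: electronic energies in the gas phase, with barriers from the minimum at the reactant end of the path. At B3LYP/def2-SVP this step's barrier is 63.7 kcal/mol, at B3LYP-D3(BJ)/def2-SVP 62.7 kcal/mol: a move by -1.0 kcal/mol. Over 85 steps of the class, computed alike, that change has a median of -0.5 kcal/mol; its middle eight tenths run from -0.8 kcal/mol to +0.1 kcal/mol: this step lies under the lower end of that span. A small median move, -0.5 kcal/mol: what counts on a next step of this class computed alike is the allowance, 0.6 kcal/mol around the barrier at B3LYP/def2-SVP with the median added: it held in eight of ten or more of these steps. This step's own sum, 63.2 kcal/mol, misses its barrier at B3LYP-D3(BJ)/def2-SVP by 0.5 kcal/mol: within the allowance; the allowance is the longer of the span's two sides, so a step beyond the span's nearer end can still lie within the allowance; with nothing added the two barriers lie 1.0 kcal/mol apart; this step is one of the 85 steps counted.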